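I begin with the drawing: `C[CH:10]=[CH2:2].O=[N+]([O-])c1ccc([C:1](=[O:4])[O:6][OH:3])cc1>>C[C@H:10]1[CH2:2][O:3]1.O=[N+]([O-])c1ccc([C:1]([OH:4])=[O:6])cc1`. What sits on the reacting atoms? C10 carries a methyl group. C2 is a bare methylene end. A double bond joins the two. In the other molecule, C1 is a carbonyl carbon attached to a benzene ring, and a nitro group sits para to it. C1 bears O4 as its carbonyl oxygen and also O6. O6 is joined to O3, and O3 carries H3.

The step drawn here, read from left to right, is an epoxidation of an alkene by a peracid (the Prilezhaev reaction).

Partner A is `[CH2:2]=[CH:10]C`, which bears C2 and C10, and partner B is `[O:4]=[C:1]([O:6][OH:3])c1ccc([N+](=O)[O-])cc1`, which bears C1, O3, O4, O6 and H3.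

Now I list the changes. C2-O3 forms. C10-O3 forms. H3-O4 forms. O3-H3 breaks. O3-O6 breaks. So three bonds form and two break, and O3 moves over to the carbons. One product has a three-membered ring. I fix my terms now: by bond order is meant the Wiberg bond order in the IAO basis, by charge the IAO charge, at B3LYP-D3(BJ)/def2-SVP.

What could be said from the structures alone? The forecaster reasoned that the methyl group on C10 would make the double bond more nucleophilic. The forecaster reasoned that the nitro group would make O3 a better electrophile. It reasoned that both effects would pull the barrier down. The forecaster pictured O3-O6 as clearly stretched at the saddle point. O3-H3 should lengthen only slightly, with H3 still attached to O3. The forecaster concluded that O3-O6 would be further along than O3-H3.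

I go to the geometry. The starting peracid has O3-O6 at 1.42 Å at the reactant end of the path and O3-H3 at 0.99 Å. The optimised saddle point has lengths of 2.08 Å for C2-O3 and 2.12 Å for C10-O3 and 1.64 Å for H3-O4 and 1.01 Å for O3-H3 and 1.82 Å for O3-O6 at the transition state.

The forecast of 1.87 Å for O3-O6 was 0.05 Å too long, which counts as a hit.

For the bond between O3 and its hydrogen, the forecast of 1.03 Å for O3-H3 was 0.02 Å too long, which counts as a hit.

Distances alone leave me short, so I ask how far each bond has come. O3-O6 has made 46% of its change in bond order, and O3-H3 has made 9% of its change in bond order. On the ranking of these two, the blind forecast that O3-O6 would be further along than O3-H3 at the transition state holds: at the transition state, O3-H3 is less advanced than O3-O6.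

Next I take the carbons. C2-O3 has made 33% of its change in bond order at the transition state, and C10-O3 has made 29% of its change in bond order. C2-O3 and C10-O3 are about equally far along at the transition state.

And the sequence? Along the path O3-H3 lags behind O3-O6. Along the path H3-O4 and O3-H3 change together. I commit to that.

Where does the saddle point lie? The several forming and breaking bonds have made 26% of their change in bond order on average at the transition state. Along the path the bonds change in one stage, and the saddle point is early.

Which partner gives electrons? Partner A has given up 0.33 e of charge at the transition state, and partner B has taken up 0.33 e of charge at the transition state. I check the orbitals too, but I need the convention of the energies for that and for the height of the step. Unless the sentence names something else, read every energy as electronic energy at ωB97M-V/def2-TZVP on geometries from B3LYP-D3(BJ)/def2-SVP in the gas phase and every barrier as measured from the separated molecules. On the orbital side, the gap from the HOMO of partner B to the LUMO of partner A at B3LYP-D3(BJ)/def2-SVP, 8.5 eV, is larger than the gap from the HOMO of partner A to the LUMO of partner B at B3LYP-D3(BJ)/def2-SVP, 3.8 eV.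

How high is the step? The calculation gives a barrier of 20.7 kcal/mol in electronic energy above the separated molecules at ωB97M-V/def2-TZVP//B3LYP-D3(BJ)/def2-SVP in the gas phase.

The blind forecast of 13.0 kcal/mol for the barrier in electronic energy above the separated molecules at ωB97M-V/def2-TZVP//B3LYP-D3(BJ)/def2-SVP in the gas phase was 7.7 kcal/mol too low.

What does it cost to bend each partner into shape? The electronic distortion energy of partner B at B3LYP-D3(BJ)/def2-SVP in the gas phase, 25.8 kcal/mol, is larger than that of partner A, 1.0 kcal/mol. Against that cost stands an electronic interaction energy of -16.4 kcal/mol between the two distorted partners at the transition state at B3LYP-D3(BJ)/def2-SVP in the gas phase.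

Where does the step finish? I close with a reaction energy that comes to -51.3 kcal/mol in electronic energy between the separate, relaxed molecules of the two sides at ωB97M-V/def2-TZVP//B3LYP-D3(BJ)/def2-SVP in the gas phase.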